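Let us begin with what the forecaster had in front of it: the two structures, the list of bonds that change, the level, the medium and the question. What it could not see is anything the calculation returned, whether an energy, a length or a bond order.

We write the step on the board: `FC(F)[CH2:7][OH:9].C/[N:4]=[CH:3]/c1cccc(Cl)c1>>FC(F)[CH:7]=[O:9].C[NH:4][CH2:3]c1cccc(Cl)c1`. As drawn, from left to right, this step is an uncatalysed transfer of two hydrogens from an alcohol to an imine. Partner A is `[OH:9][CH2:7]C(F)F`, which bears H9, C7, H7 and O9, and partner B is `C/[N:4]=[CH:3]/c1cccc(Cl)c1`, which bears C3 and N4.

Now we read the drawing. In partner A, C7 carries H7 and O9, O9 carries H9, and the neighbour of C7 is the difluoromethyl group. In partner B, N4 carries a methyl group and is double-bonded to C3, and C3 carries a chlorophenyl ring. Across the arrow, H7-C7 breaks and H7-C3 forms, O9-H9 breaks and H9-N4 forms. Two bonds form and two break, and each of the four ends on H9 or H7. C7-O9 rises to a double bond and C3-N4 drops to a single bond.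

Let us follow the forecaster through it. The forecaster reasoned that H7 would move as a hydride from C7 to C3, while H9 would move as a proton from O9 to N4. The forecaster judged that the imine carbon C3 would accept a hydride with reluctance. The forecaster argued that the difluoromethyl group would make C7 a poor hydride source. It reasoned that the emerging carbonyl should also be less stable than one from a plain alkyl alcohol. The forecaster concluded with a single figure for the barrier above the complex of the two partners. The forecaster thought the proton transfer should be comparatively easy. It reasoned that the fluorines would make the hydroxyl acidic and that the imine nitrogen would be a decent base. The forecaster pictured H9 between O9 and N4 at the saddle point, and it guessed one length for O9-H9 and one for H9-N4. It reasoned that the making and breaking of the bonds to both travelling atoms would stand partway at the saddle point. The forecaster concluded that the transition state should be central.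

Now we turn to the calculation. Before any energy goes on the board we fix the convention: unless the sentence names something else, read every energy as free energy (harmonic, 1 atm) at ωB97M-V/def2-TZVP on geometries from B3LYP-D3(BJ)/def2-SVP in the gas phase and every barrier as measured from the complex of the two partners.

We start with the orbitals. Partner A has the HOMO of partner A at -7.9 eV at B3LYP-D3(BJ)/def2-SVP and the LUMO of partner A at 1.4 eV at B3LYP-D3(BJ)/def2-SVP. Partner B has the HOMO of partner B at -6.7 eV at B3LYP-D3(BJ)/def2-SVP and the LUMO of partner B at -1.6 eV at B3LYP-D3(BJ)/def2-SVP. Pairing each partner's filled orbital with the other's empty one gives two gaps, and the gap from the HOMO of partner A to the LUMO of partner B at B3LYP-D3(BJ)/def2-SVP, 6.4 eV, is smaller than the gap from the HOMO of partner B to the LUMO of partner A at B3LYP-D3(BJ)/def2-SVP, 8.1 eV.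

Now the cost of reaching the saddle point, written out term by term. The 94.7 kcal/mol of electronic energy to distort partner A, the 11.6 kcal/mol of electronic energy to distort partner B and the electronic interaction energy of -87.6 kcal/mol between them add up to the barrier of 18.7 kcal/mol in electronic energy above the separated molecules at B3LYP-D3(BJ)/def2-SVP in the gas phase. Setting the first two terms side by side, the electronic distortion energy of partner B at B3LYP-D3(BJ)/def2-SVP in the gas phase, 11.6 kcal/mol, is smaller than that of partner A, 94.7 kcal/mol.

Free energy is the quantity we set out for, and the calculation arrives at a barrier of 38.1 kcal/mol at ωB97M-V/def2-TZVP//B3LYP-D3(BJ)/def2-SVP in the gas phase, in free energy (harmonic, 1 atm), above the complex of the two partners. The blind forecast of 38.0 kcal/mol for the barrier in free energy (harmonic, 1 atm) above the complex of the two partners at ωB97M-V/def2-TZVP//B3LYP-D3(BJ)/def2-SVP in the gas phase came out 0.1 kcal/mol too low, which counts as a hit.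

What of the far end of the path? Here we write down a 9.8 kcal/mol reaction energy at ωB97M-V/def2-TZVP//B3LYP-D3(BJ)/def2-SVP in the gas phase, in free energy (harmonic, 1 atm), between the minima at the two ends of the path.

Let us draw the saddle point itself. The path runs in one stage, and the structure at the top carries a single imaginary frequency of 726i cm-1.

Start at O9, where the path opens with O9-H9 measuring 0.99 Å at the reactant end of the path and the saddle point has O9-H9 measuring 1.59 Å at the transition state. The forecast of 1.20 Å for O9-H9 came out 0.39 Å too short.

On the nitrogen side of H9 the optimised structure has H9-N4 measuring 1.07 Å. The forecast of 1.25 Å for H9-N4 came out 0.18 Å too long.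

We go across to H7, where the same structure has H7-C7 measuring 1.29 Å and H7-C3 measuring 1.51 Å. The imaginary mode has its own say on these two bonds. Of the stretching of the four forming and breaking bonds in the imaginary mode, H7-C3 makes up 46%. Of the stretching of the four forming and breaking bonds in the imaginary mode, H7-C7 makes up 32%.

One more ruler remains: bond orders are Wiberg bond orders in the IAO basis, at B3LYP-D3(BJ)/def2-SVP. Between the heavy atoms, the structure has a C7-O9 bond order of 1.38 at the transition state and a C3-N4 bond order of 1.35. Around the two travelling atoms, the bond order of H9-N4 at the transition state, 0.73, is larger than that of H7-C3, 0.34, and the bond order of O9-H9 at the transition state, 0.16, is smaller than that of H7-C7, 0.54.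

How far has each bond come from its start? O9-H9 has covered 80% of the way to its product bond order at the transition state, and H9-N4 has covered 78% of the way to its product bond order. H7-C7 has covered 42% of the way to its product bond order, and H7-C3 has covered 37% of the way to its product bond order. On average the four forming and breaking bonds stand at 59% of their change in bond order, with a synchronicity of 0.78 at the transition state. The blind forecast that the transition state would be central holds: the saddle point is central.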